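Which bonds change in the step `C[C:1]#[N+:3][CH-:8]/[CH:9]=[C:7](/Cl)[CH3:4]>>C/[CH:1]=[N:3]/[CH:8]=[CH:9]\[C:7](Cl)=[CH2:4]`, and how high is its barrier? In `C[C:1]#[N+:3][CH-:8]/[CH:9]=[C:7](\[CH3:4])Cl`, the nitrile carbon C1 carries a methyl group and is triply bonded to the positive nitrogen N3. The negative carbon C8 stands on N3 and bears one hydrogen, and its neighbour C9 is doubly bonded to C7. C7 carries chlorine and the methyl carbon C4, which holds the migrating hydrogen H4. The step drawn here, read from left to right, is a [1,6] shift of hydrogen from a methyl group, cis to the dipole on the far carbon of the vinyl group, to the nitrile carbon of a C-vinyl nitrile ylide, giving a 2-azatriene. The H4-C4 bond breaks and the H4-C1 bond forms. C4-C7 rises to a double bond, C7-C9 drops to a single bond and C9-C8 rises to a double bond. In the product, C1 bears the former H4 beside its methyl group and its link to N3 is drawn double; the formal charges on N3 and C8 are gone, and C4 is now a methylene end. The geometries come from B3LYP-D3(BJ)/def2-SVP; the barriers, electronic energies in the gas phase, count from the reactant at its lowest located minimum. Between M06-2X/def2-TZVP and ωB97M-V/def2-TZVP this step's barrier moves by -1.2 kcal/mol: from 16.0 kcal/mol to 14.8 kcal/mol. In its class the 166 steps computed alike have a median move of -1.0 kcal/mol; eight of ten are found in the span from -1.5 kcal/mol to -0.7 kcal/mol: this step lies inside that span. The ωB97M-V/def2-TZVP barrier of a next step computed alike is estimated from its M06-2X/def2-TZVP barrier by adding the class's median, and 0.5 kcal/mol is the allowance: for eight of ten or more of the counted steps the allowance was enough. With no median added, this step's two barriers, 16.0 kcal/mol and 14.8 kcal/mol, are 1.2 kcal/mol apart; the sum with the median, 15.0 kcal/mol, is 0.2 kcal/mol off, within the allowance. The 166 steps counted include this step.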